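The forecaster could see the structures, the bonds that change, the level and the medium; it could see no number of the calculation. The step as drawn is `O=c1o[cH:9][cH:3][cH:1][cH:5]1.F[CH:8]=[CH2:7]>>O=C1O[C@@H:9]2[CH:3]=[CH:1][C@H:5]1[CH2:7][C@H:8]2F`.

The step drawn here, read from left to right, is a Diels-Alder reaction of a 2-pyrone with an alkene.

Partner A is `O=c1[cH:5][cH:1][cH:3][cH:9]o1`, which bears C1, C3, C5 and C9, and partner B is `[CH2:7]=[CH:8]F`, which bears C7 and C8. In partner A, C9 carries the ring oxygen and C5 stands next to the carbonyl carbon. In partner B, C8 carries the fluorine and C7 is the bare methylene end. Two bonds form, C5-C7 and C9-C8. As drawn, C1-C3 rises to a double bond, while C5-C1, C3-C9 and C7-C8 each drop to a single bond.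

What should the two new bonds look like at the transition state? The forecaster reasoned that the ring oxygen feeds electron density into C9 and that the ester carbonyl drains C5. It thought that C7 would be the carbon most prepared to accept a new bond and that C8 would lag. The forecaster concluded that pairing C9 with C8 was the less favourable electronic match. It expected C5-C7 to be the shorter bond and C9-C8 to be noticeably longer.

What would the climb cost? The forecaster reasoned that lactone conjugation stabilises the ring and that the ring must pucker. It judged the alkene essentially unactivated. It argued that the chosen pairing of ends would oppose the natural polarity of the partners. It also reasoned that the free energy would carry the cost of organising two fragments into one tight transition state.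

And the overall look of that transition state? The forecaster pictured it as central.

Now the climb itself. Unless the sentence names something else, read every energy as free energy (harmonic, 1 atm) at ωB97M-V/def2-TZVP on geometries from B3LYP-D3(BJ)/def2-SVP in the gas phase and every barrier as measured from the complex of the two partners. The path has a single stage. The calculation arrives at a barrier of 29.9 kcal/mol above the complex of the two partners, in free energy (harmonic, 1 atm) at ωB97M-V/def2-TZVP//B3LYP-D3(BJ)/def2-SVP in the gas phase. The blind forecast of 33.0 kcal/mol for the barrier in free energy (harmonic, 1 atm) above the complex of the two partners at ωB97M-V/def2-TZVP//B3LYP-D3(BJ)/def2-SVP in the gas phase turned out 3.1 kcal/mol too high. Across the whole step the computed path has a reaction energy that comes to -19.5 kcal/mol between the minima at the two ends of the path, in free energy (harmonic, 1 atm) at ωB97M-V/def2-TZVP//B3LYP-D3(BJ)/def2-SVP in the gas phase.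

Which pair of frontier orbitals stands closer? The gap from the HOMO of partner A to the LUMO of partner B at B3LYP-D3(BJ)/def2-SVP, 7.0 eV, is larger than the gap from the HOMO of partner B to the LUMO of partner A at B3LYP-D3(BJ)/def2-SVP, 5.4 eV.

The geometry comes next. In the product the new bonds end as C5-C7 measuring 1.56 Å at the product end of the path and C9-C8 measuring 1.55 Å. The optimised transition state has C5-C7 measuring 2.25 Å at the transition state. The forecast of 2.15 Å for C5-C7 turned out 0.10 Å too short, which counts as a hit. For the second new bond, the same structure has C9-C8 measuring 2.14 Å. The forecast of 2.40 Å for C9-C8 turned out 0.26 Å too long. The guess that C5-C7 would be the shorter bond does not hold: in this transition state C9-C8 is the shorter.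

Lengths alone leave one question open, and bond orders address it. The bond orders are of Wiberg's kind, in the IAO basis and the charges are IAO charges, at B3LYP-D3(BJ)/def2-SVP. How far have the new bonds come? The calculation has a C5-C7 bond order of 0.36 at the transition state and a C9-C8 bond order of 0.39. C5-C7 has covered 38% of the way to its product bond order, and C9-C8 has covered 41% of the way to its product bond order. The step has a synchronicity of 0.96 at the transition state.

The ring of partner A has its own account, with a C1-C3 bond order of 1.48 at the transition state, a C5-C1 bond order of 1.38 and a C3-C9 bond order of 1.34. In partner B the computed structure has a C7-C8 bond order of 1.47.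

The two forming bonds have made 39% of their change in bond order on average. The blind forecast that the transition state would be central does not hold: this is an early transition state.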